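Start with what is drawn. The reactant `[H]/N=[C:7]1\C[CH:2]=[CH:9][CH:8]1O` is a five-membered carbocycle. C7 carries the exocyclic imine nitrogen, and its ring neighbours are C8 and an unlabelled methylene carbon. C8 bears the hydroxyl group and is joined to C9. C9 and C2 share the ring's double bond, and C2 is joined to that same methylene carbon.

The product `[H]/N=[C:7]1\C[CH:2]1/[CH:9]=[CH:8]\O` keeps the imine on C7 but holds it in a three-membered ring made of C7, the methylene carbon and C2. What has to happen to the bonds? C8-C7 breaks. C7-C2 forms. C9-C2 drops to a single bond, and C8-C9 rises to a double bond, so the hydroxyl group ends up on an alkene carbon outside the small ring. In effect C7 lets go of one end of the three-carbon unit C8, C9, C2 and takes hold of the other end. At the saddle point the reacting atoms C7, C8, C9 and C2 form a ring of four atoms.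

The saddle point and the minima on both sides of it were optimised at B3LYP-D3(BJ)/def2-SVP; the other levels are single points on those structures. A sceptic then has to ask three things. How high is the barrier of this step? How much does that number depend on the level named with it? And what exactly is being counted, and from where? The last question comes first: what follows is electronic energy at B3LYP-D3(BJ)/def2-SVP in the gas phase wherever nothing else is named, with each barrier counted from the minimum at the reactant end of the path.

Now the shifts, before any barrier itself. For the first of the other levels, in electronic energy in the gas phase, the change from B3LYP-D3(BJ)/def2-SVP to M06-2X/def2-TZVP//B3LYP-D3(BJ)/def2-SVP moves the barrier, counted from the minimum at the reactant end of the path, by 0.2 kcal/mol, which counts as about the same. For the second, in electronic energy in the gas phase, the change from B3LYP-D3(BJ)/def2-SVP to ωB97M-V/def2-TZVP//B3LYP-D3(BJ)/def2-SVP raises the barrier, counted from the minimum at the reactant end of the path, by 4.5 kcal/mol.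

What, then, are the barriers themselves, level by level in the same order? For this rearrangement, the barrier in electronic energy above the minimum at the reactant end of the path in the gas phase, always with the saddle point and the minima on both sides as optimised at B3LYP-D3(BJ)/def2-SVP, comes to 90.7 kcal/mol at B3LYP-D3(BJ)/def2-SVP, 90.9 kcal/mol at M06-2X/def2-TZVP and 95.2 kcal/mol at ωB97M-V/def2-TZVP.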